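What caught the forecaster's eye in `N#C[C:11]1=[C:6](C#N)[C@H:2]2[CH2:9][CH2:3][C@@H:10]1[CH:8]=[C:5]2C1CCC1>>N#C[c:11]1[c:6](C#N)[cH:2][c:5](C2CCC2)[cH:8][cH:10]1.[CH2:9]=[CH2:3]`? The forecaster thought of the six-membered ring as a benzene ring in the making. That ring runs through C2, C6, C11, C10, C8 and C5, and it is drawn with two double bonds, C6-C11 and C8-C5. The bridgeheads C2 and C10 are joined by a two-carbon bridge, C9 and C3. Cyano groups stand on C11 and C6, and a cyclobutyl group stands on C5. The bonds that break are C2-C9 and C10-C3, and C9 and C3 leave as ethylene. The step drawn here, read from left to right, is a retro-Diels-Alder loss of an alkene from a bicyclooctadiene to an arene.

The forecaster reasoned that the gain of a benzene ring would be a strong driving force. It expected the transition state to come early for that reason. The forecaster judged that the cyano groups would shift the barrier only modestly. It also expected the cyclobutyl group to be mostly a spectator. The barrier should be noticeably lower than for a case that ends in a nonaromatic diene. The forecaster reasoned that the near symmetry of the frame should stretch both breaking bonds to a similar extent. It expected C2-C9 to be very slightly the longer of the two, with C2 flanked by the cyano-bearing C6 and the alkyl-bearing C5.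

What has to be fixed before any number can be read? By bond order is meant the Wiberg bond order in the IAO basis, by charge the IAO charge. A stretch also needs a starting point, and the calculation has C2-C9 measuring 1.57 Å at the reactant end of the path and C10-C3 measuring 1.57 Å. Is there a true saddle point to compare with that? The optimised structure has a single imaginary frequency of 527i cm-1, and the path runs in one stage.

How long is C2-C9 at that saddle point? The structure shows C2-C9 measuring 2.11 Å at the transition state. The forecast of 2.21 Å for C2-C9 was 0.10 Å too long, which counts as a hit. The partner bond needs the same test, and here the geometry holds C10-C3 measuring 2.13 Å. The forecast of 2.18 Å for C10-C3 was 0.05 Å too long, which counts as a hit.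

Do the two bonds really move as one? Of the stretching of the two breaking bonds in the imaginary mode, C2-C9 makes up 51%. Along the path C10-C3 and C2-C9 change together, with a synchronicity of 0.99 at the transition state.

What does all this cost? What follows is electronic energy at B3LYP-D3(BJ)/def2-SVP in the gas phase wherever nothing else is named, with each barrier counted from the reactant at its lowest located minimum. For the complete step there is a reaction energy in electronic energy between the separate, relaxed molecules of the two sides at B3LYP-D3(BJ)/def2-SVP in the gas phase that comes to 4.4 kcal/mol. The climb to the saddle point is a barrier in electronic energy above the reactant at its lowest located minimum at B3LYP-D3(BJ)/def2-SVP in the gas phase that comes to 31.2 kcal/mol. The blind forecast of 30.0 kcal/mol for the barrier in electronic energy above the reactant at its lowest located minimum at B3LYP-D3(BJ)/def2-SVP in the gas phase was 1.2 kcal/mol too low, which counts as a hit.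

Lengths alone leave the electrons unaccounted for, and the bond orders come next. The saddle point has C2-C9 with a bond order of 0.46 at the transition state and C10-C3 with a bond order of 0.45. The carbons of the bridge show C3-C9 with a bond order of 1.44. Of the ring bonds drawn double, the structure has C6-C11 with a bond order of 1.46 and C8-C5 with a bond order of 1.62. Beside C2 stand C2-C6 with a bond order of 1.18 and C2-C5 with a bond order of 1.18. Beside C10 stand C11-C10 with a bond order of 1.18 and C10-C8 with a bond order of 1.22.

What do the carbons of the bridge carry? C3 has -0.23 e on C3 at the reactant end of the path, then -0.27 e on C3 at the transition state. C9 has -0.23 e on C9 at the reactant end of the path, then -0.26 e on C9 at the transition state.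

One question remains: where on the path does the saddle point stand? On average the two breaking bonds stand at 52% of their change in bond order. At the transition state, C10-C3 and C2-C9 are about equally far along. The blind forecast that the transition state would be early does not hold: the transition state is central.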